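The reaction as drawn for one member is `COC(=O)C[N+:5](=[CH2:2])[O-:6].CO/[CH:4]=[CH:9]/C#N>>COC(=O)C[N:5]1[CH2:2][C@H:9](C#N)[C@@H:4](OC)[O:6]1`. The alkene `CO/[CH:4]=[CH:9]/C#N` bears a methoxy group on C4 and a cyano group on C9, and the nitrone `[CH2:2]=[N+:5]([O-:6])CC(=O)OC` bears a (methoxycarbonyl)methyl group on N5. The other member starts from `C=CC[N+:5](=[CH2:2])[O-:6]`, with an allyl group on N5, and meets the same alkene: `C=CC[N+:5](=[CH2:2])[O-:6].CO/[CH:4]=[CH:9]/C#N>>C=CC[N:5]1[CH2:2][C@H:9](C#N)[C@@H:4](OC)[O:6]1`. The varied group stands on N5, the atom between C2 and O6. N5 gains no bond as drawn, whereas each of its two neighbours gains one: C2-C9 forms, O6-C4 forms, and a five-membered ring closes. C2-N5 drops to a single bond, and C9-C4 drops to a single bond as well. The change therefore sits next to both nitrone atoms that gain a bond, and on neither of them.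

The forecaster reasoned that the group on N5 would act mainly through induction. The forecaster inferred from the bonds that form that the nitrone should react mainly as the nucleophilic partner. An ester group on the methylene next to N5 was expected to withdraw electron density and to weaken that character slightly. The allyl group was thought to be a neutral substituent with no such effect. The forecaster concluded that the allyl member would have the marginally lower barrier and that the two barriers would come out about the same.

Unless something else is named, an energy here is an electronic energy at ωB97M-V/def2-TZVP on geometries from B3LYP-D3(BJ)/def2-SVP in the gas phase and a barrier is counted from the separated molecules. The blind forecast that the two barriers would come out about the same does not hold: the barrier in electronic energy above the separated molecules at ωB97M-V/def2-TZVP//B3LYP-D3(BJ)/def2-SVP in the gas phase for the (methoxycarbonyl)methyl member, 6.0 kcal/mol, is lower than that for the allyl member, 8.2 kcal/mol. For the size of the difference, the blind forecast of 0.5 kcal/mol for the gap between the two barriers in electronic energy above the separated molecules at ωB97M-V/def2-TZVP//B3LYP-D3(BJ)/def2-SVP in the gas phase came out 1.7 kcal/mol too small. In the calculation, the barrier in electronic energy above the separated molecules at ωB97M-V/def2-TZVP//B3LYP-D3(BJ)/def2-SVP in the gas phase of the (methoxycarbonyl)methyl member lies 2.2 kcal/mol below that of the allyl member.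

The discussion now moves from the barriers to the transition states themselves. The transition state of each member is exo, with the reacting atoms in a ring of five. The bonds to ask about are C2-C9, at the carbon end of the nitrone, and O6-C4, at its oxygen end, and then the charges on those four atoms. By bond order is meant the Wiberg bond order in the IAO basis, by charge the IAO charge, at B3LYP-D3(BJ)/def2-SVP. Bond by bond and atom by atom, the two members are about the same in the C2-C9 distance, the O6-C4 distance, the charge on C2, the charge on O6, the charge on C9 and the charge on C4, all at the transition state. On the balance between the two forming bonds, O6-C4 and C2-C9 are about equally far along at the transition state of the allyl member. Along the path, the transition state is early in both members. The step ends in `COC(=O)CN1C[C@H](C#N)[C@@H](OC)O1` and `C=CCN1C[C@H](C#N)[C@@H](OC)O1`, and the reaction energy in electronic energy between the separate, relaxed molecules of the two sides at ωB97M-V/def2-TZVP//B3LYP-D3(BJ)/def2-SVP in the gas phase for the allyl member, -36.0 kcal/mol, is higher than that for the (methoxycarbonyl)methyl member, -38.7 kcal/mol. For comparison, the barrier in electronic energy above the separated molecules at B3LYP-D3(BJ)/def2-SVP in the gas phase for the allyl member, 3.9 kcal/mol, is higher than that for the (methoxycarbonyl)methyl member, 0.2 kcal/mol.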